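`[CH:6]#[N+:3][O-:4].CO[C:9]1=[CH:7]CCCC1=O>>CO[C@:9]12C(=O)CCC[C@H:7]1[CH:6]=[N:3][O:4]2`

`[CH:6]#[N+:3][O-:4].O=C1CCC[CH:7]=[C:9]1Cl>>O=C1CCC[C@@H:7]2[CH:6]=[N:3][O:4][C@:9]12Cl`

One class holds both reactions shown: taken from left to right as drawn, either one is a 1,3-dipolar cycloaddition of a nitrile oxide to an alkene.

The two members differ in a single group: C9 bears a methoxy group in the methoxy member and a chlorine atom in the chloro member. On the left-hand side of each reaction stand two molecules. One is the same in both members, the three-atom chain of C6, N3 and O4, with a triple bond C6-N3, a formal positive charge on N3 and a formal negative charge on O4. The other is a six-membered carbon ring with a ketone, whose double bond joins C7 and C9. The right-hand side is one molecule, in which a five-membered ring of C6, N3, O4, C9 and C7 is fused to the six-membered ring along C7-C9. Two bonds are new on that side: C6-C7 and O4-C9. C6-N3 drops to a double bond, C7-C9 drops to a single bond, and the formal charges are gone. No bond between the labelled atoms is lost outright. The changed group sits on C9 on both sides, directly on an atom whose bonds change; on the right-hand side C9 also carries O4.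

The four numbers rest on the structures optimised at B3LYP-D3(BJ)/def2-SVP; lower means further towards the negative; at 1.0 kcal/mol or less apart, two reaction energies are too close to call; neither the kind of energy nor the medium changes: each number is an electronic reaction energy in the gas phase; both reaction energies are defined alike: the difference between the separate, relaxed molecules of the two sides, with the left-hand side subtracted.

The reaction energies at B3LYP/def2-SVP are -34.6 kcal/mol (the methoxy member) and -30.6 kcal/mol (the chloro member), so that the methoxy member lies 4.0 kcal/mol lower.

For the reaction energy at B3LYP-D3(BJ)/def2-SVP the calculation returns -41.3 kcal/mol for the methoxy member and -37.4 kcal/mol for the chloro member; the methoxy member's reaction energy is the lower of the two, by 3.9 kcal/mol.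

The difference, the chloro member's reaction energy less the methoxy member's, is what a formal exchange would cost or give: the chloro member's reaction forwards together with the methoxy member's backwards.

Between B3LYP/def2-SVP and B3LYP-D3(BJ)/def2-SVP the shifts in reaction energy are -6.7 kcal/mol for the methoxy member, -6.8 kcal/mol for the chloro member; the difference reads +4.0 kcal/mol at B3LYP/def2-SVP and +3.9 kcal/mol at B3LYP-D3(BJ)/def2-SVP and so changes by 0.1 kcal/mol.

For 865 pairs from 961 reactions of the class, 0.6 kcal/mol is the median size of a difference's change, 7.4 kcal/mol that of a reaction energy's shift; in eight pairs out of ten the change is 1.3 kcal/mol or less; a lower member is named at B3LYP/def2-SVP in 597 pairs; at B3LYP-D3(BJ)/def2-SVP that member stays lower in 528, gives way in 8, and the call is too close in 61; that count includes this pair.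

Looking ahead to the next pair of this class, carry the difference at B3LYP/def2-SVP over unchanged; eight times out of ten the difference at B3LYP-D3(BJ)/def2-SVP lies within 1.3 kcal/mol of that; of the 597 ranked pairs the ranking survives in 528; single reaction energies are shifted at least twice as much, 7.4 kcal/mol against 0.6 kcal/mol in the median; the counts compare one setting with the other and give no verdict on either level.

Held against that rule, this pair's difference changes by 0.1 kcal/mol, within the rule's 1.3 kcal/mol; the ranking is the same both times: the methoxy member lies lower at B3LYP/def2-SVP and at B3LYP-D3(BJ)/def2-SVP.

How often such an estimate holds was counted on some computed cases of the class; for further cases it may hold less often.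

B3LYP-D3(BJ)/def2-SVP puts the reaction energies too high: on the same geometries ωB97M-V/def2-TZVP gives -49.2 kcal/mol for the methoxy member and -45.0 kcal/mol for the chloro member.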